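Question: for the step `C=CC[N:2]=[N+:4]=[N-:1].C/[CH:7]=[CH:5]/C>>C=CC[N:2]1[N:4]=[N:1][C@@H:5](C)[C@@H:7]1C`, how high is the barrier, and how do the bonds stand at the transition state?

The forecaster thought that the groups on these two molecules would do little electronically. The step drawn here, read from left to right, is a 1,3-dipolar cycloaddition of an azide to an alkene. Partner A is `C=CC[N:2]=[N+:4]=[N-:1]`, which bears N1, N2 and N4, and partner B is `C/[CH:7]=[CH:5]/C`, which bears C5 and C7. The allyl group stands on N2, and C5 and C7 each carry a methyl group. Two bonds form, N2-C7 and N1-C5, and the product ring contains N2, N4, N1, C5 and C7. N2-N4 drops to a single bond, and so does C7-C5.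

The forecaster reasoned that the vinyl end of the allyl group would be too remote to act on the azide. It expected the allyl group neither to raise nor to lower the reactivity of the dipole. The two methyl groups should make the alkene mildly electron rich, and the forecaster inferred that neither partner would have a strongly shifted frontier orbital. The forecaster concluded that the barrier should be an ordinary one for the step.

The forecaster reasoned that N1 should stand closer to its carbon, in the mistaken belief that the formal negative charge on that terminal atom made it the more nucleophilic end, which in an azide is the substituted nitrogen, here N2. It expected N2 to stay further from its carbon because that atom bore the allyl group. The forecaster assumed that both forming bonds would still be long at the saddle point. It pictured a ring only partly developed and pyramidalization under way at the carbons, and it concluded that the transition state would be central.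

The calculation takes over at the saddle point itself. The optimised structure there has a single imaginary frequency of 373i cm-1, and the path has a single stage. At the allyl-bearing nitrogen, the calculation has N2-C7 measuring 2.18 Å at the transition state. The forecast of 2.30 Å for N2-C7 came out 0.12 Å too long, which counts as a hit. At the terminal nitrogen, the corresponding figure is N1-C5 measuring 2.13 Å; the forecast of 2.18 Å for N1-C5 came out 0.05 Å too long, which counts as a hit. The product ring has N2-C7 measuring 1.47 Å at the product end of the path and N1-C5 measuring 1.49 Å.

How much of each bond exists at the saddle point is a question of bond order. Here, bond orders are Wiberg bond orders in the IAO basis, at B3LYP-D3(BJ)/def2-SVP. The two new bonds show a bond order of 0.30 for N2-C7 at the transition state and a bond order of 0.36 for N1-C5. Within the two partners, the saddle point shows a bond order of 1.43 for N2-N4, a bond order of 1.52 for C7-C5 and a bond order of 2.05 for N4-N1. Set against the whole path, N2-C7 stands at 31% of its change in bond order, and N1-C5 stands at 37% of its change in bond order. The two forming bonds have made 34% of their change in bond order on average, and the pair shows a synchronicity of 0.92 at the transition state. The blind forecast that the transition state would be central does not hold: the saddle point is early.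

The energies come next, and unless the sentence names something else, read every energy as electronic energy at ωB97M-V/def2-TZVP on geometries from B3LYP-D3(BJ)/def2-SVP in the gas phase and every barrier as measured from the separated molecules. The frontier orbitals of the separated molecules open this part. Partner A has the HOMO of partner A at -7.1 eV at B3LYP-D3(BJ)/def2-SVP and the LUMO of partner A at -0.8 eV at B3LYP-D3(BJ)/def2-SVP. Partner B has the HOMO of partner B at -6.6 eV at B3LYP-D3(BJ)/def2-SVP and the LUMO of partner B at 0.7 eV at B3LYP-D3(BJ)/def2-SVP. Of the two pairings, the gap from the HOMO of partner A to the LUMO of partner B at B3LYP-D3(BJ)/def2-SVP, 7.8 eV, is larger than the gap from the HOMO of partner B to the LUMO of partner A at B3LYP-D3(BJ)/def2-SVP, 5.8 eV.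

The climb to the saddle point can be split into what each molecule pays and what the pair receives. The bill for the azide is 22.4 kcal/mol of electronic energy to distort partner A into its transition-state shape at B3LYP-D3(BJ)/def2-SVP in the gas phase. The alkene's bill is 8.0 kcal/mol of electronic energy to distort partner B into its transition-state shape at B3LYP-D3(BJ)/def2-SVP in the gas phase. Against these stands an electronic interaction energy of -16.0 kcal/mol between the two distorted partners at the transition state at B3LYP-D3(BJ)/def2-SVP in the gas phase. The 22.4 kcal/mol of electronic energy to distort partner A, the 8.0 kcal/mol of electronic energy to distort partner B and the electronic interaction energy of -16.0 kcal/mol between them add up to the barrier of 14.4 kcal/mol in electronic energy above the separated molecules at B3LYP-D3(BJ)/def2-SVP in the gas phase.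

The medium is the next question. The barrier, counted from the separated molecules, moves by 0.5 kcal/mol on the way from the gas phase into the SMD (solvation model based on density) continuum model of acetonitrile, at B3LYP-D3(BJ)/def2-SVP, in electronic energy: the two values count as about the same. The barrier, counted from the separated molecules, moves by 0.7 kcal/mol on the way from the gas phase into the SMD (solvation model based on density) continuum model of toluene, at B3LYP-D3(BJ)/def2-SVP, in electronic energy: the two values count as about the same.

Across the step as a whole, the calculation arrives at a reaction energy of -32.8 kcal/mol at ωB97M-V/def2-TZVP//B3LYP-D3(BJ)/def2-SVP in the gas phase, in electronic energy, between the separate, relaxed molecules of the two sides.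

What remains is the height of the climb from one method to the next. The barrier in electronic energy above the separated molecules in the gas phase, always with the saddle point and the minima on both sides as optimised at B3LYP-D3(BJ)/def2-SVP, comes to 14.4 kcal/mol at B3LYP-D3(BJ)/def2-SVP, 21.7 kcal/mol at B3LYP/6-31G(d), 13.7 kcal/mol at B3LYP-D3(BJ)/6-31G(d), 19.0 kcal/mol at B3LYP-D3(BJ)/def2-TZVP and 21.3 kcal/mol at ωB97M-V/def2-TZVP. The blind forecast of 23.0 kcal/mol for the barrier in electronic energy above the separated molecules at ωB97M-V/def2-TZVP//B3LYP-D3(BJ)/def2-SVP in the gas phase came out 1.7 kcal/mol too high, which counts as a hit.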